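Reading the partners first. In `Clc1ccc([CH:4]=[N+:9]=[N-:1])cc1` C4 carries a para-chlorophenyl ring and one hydrogen, and it is joined to N9, with N1 at the end of the chain. In `c1coc(C[C:8]#[CH:5])n1` C5 is the terminal alkyne carbon with its hydrogen, while C8 bears a methylene group that leads to an oxazole ring. The whole step as drawn: `Clc1ccc([CH:4]=[N+:9]=[N-:1])cc1.c1coc(C[C:8]#[CH:5])n1>>Clc1ccc([C@H:4]2[N:9]=[N:1][CH:5]=[C:8]2Cc2ncco2)cc1`. Two bonds form, C4-C8 and N1-C5. C4-N9 drops to a single bond and C8-C5 drops to a double bond. The product has a five-membered ring of C4, N9, N1, C5 and C8, with the aryl group and a hydrogen on C4 and the methylene group on C8.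

As drawn, from left to right, this step is a 1,3-dipolar cycloaddition of a diazo compound to an alkyne.

The forecaster reasoned that two new single bonds would outweigh the two pi bonds spent, so the step should release a lot of energy. It thought the saturated carbon C4 would withhold part of the stabilisation open to the ring. For the barrier, the forecaster argued that frontier orbitals would govern it. It expected the diazo carbon to prefer the less substituted alkyne carbon. C4 bonding to the internal carbon C8 should therefore cost something. The forecaster assumed that the oxazolylmethyl group would give little electronic bias. It reasoned that the chlorophenyl ring would slightly dull the diazo carbon.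

Now the numbers, and first their convention: unless something else is named, barriers are counted from the separated molecules and given in electronic energy, in the gas phase, at ωB97M-V/def2-TZVP//B3LYP-D3(BJ)/def2-SVP. The calculation gives a 13.2 kcal/mol barrier at ωB97M-V/def2-TZVP//B3LYP-D3(BJ)/def2-SVP in the gas phase, in electronic energy, above the separated molecules. The blind forecast of 21.0 kcal/mol for the barrier in electronic energy above the separated molecules at ωB97M-V/def2-TZVP//B3LYP-D3(BJ)/def2-SVP in the gas phase lies 7.8 kcal/mol over the calculated value.

Next, the zero. The partners also form a complex, a minimum of its own at the reactant end of the path. From there the calculation finds a 20.4 kcal/mol barrier at ωB97M-V/def2-TZVP//B3LYP-D3(BJ)/def2-SVP in the gas phase, in electronic energy, above the complex of the two partners. Counted from the complex of the two partners the barrier in electronic energy at B3LYP-D3(BJ)/def2-SVP in the gas phase is 9.7 kcal/mol higher than counted from the separated molecules. The depth of the complex is no sharp number here: in a double-zeta basis close partners borrow each other's basis functions, and that lowers both the complex and the transition state by a few kcal/mol against the separated molecules.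

Then the level, with the structures kept fixed. Level after level on the same structures (the saddle point and the minima on both sides, from B3LYP-D3(BJ)/def2-SVP), the barrier in electronic energy above the separated molecules in the gas phase reads 8.3 kcal/mol at B3LYP-D3(BJ)/def2-SVP, 16.3 kcal/mol at B3LYP/6-31G(d), 12.0 kcal/mol at B3LYP-D3(BJ)/def2-TZVP, 15.2 kcal/mol at ωB97X-D/def2-TZVP and 13.2 kcal/mol at ωB97M-V/def2-TZVP. Three shifts are worth writing down separately. Set against B3LYP-D3(BJ)/def2-SVP, B3LYP/6-31G(d)//B3LYP-D3(BJ)/def2-SVP raises the barrier, counted from the separated molecules, by 8.0 kcal/mol; both barriers are in electronic energy in the gas phase. Next, set against B3LYP-D3(BJ)/def2-SVP, B3LYP-D3(BJ)/def2-TZVP//B3LYP-D3(BJ)/def2-SVP raises the barrier, counted from the separated molecules, by 3.7 kcal/mol; both barriers are in electronic energy in the gas phase. Finally, set against B3LYP-D3(BJ)/def2-SVP, ωB97X-D/def2-TZVP//B3LYP-D3(BJ)/def2-SVP raises the barrier, counted from the separated molecules, by 6.9 kcal/mol; both barriers are in electronic energy in the gas phase.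

Where the step leads comes at the end of these notes. The path has a reaction energy of -48.8 kcal/mol at ωB97M-V/def2-TZVP//B3LYP-D3(BJ)/def2-SVP in the gas phase, in electronic energy, between the minima at the two ends of the path. The geometry's own level has a reaction energy of -43.9 kcal/mol at B3LYP-D3(BJ)/def2-SVP in the gas phase, in electronic energy, between the minima at the two ends of the path. The two sides also show a reaction energy of -56.0 kcal/mol at ωB97M-V/def2-TZVP//B3LYP-D3(BJ)/def2-SVP in the gas phase, in electronic energy, between the separate, relaxed molecules of the two sides. The blind forecast of -45.0 kcal/mol for the reaction energy in electronic energy between the separate, relaxed molecules of the two sides at ωB97M-V/def2-TZVP//B3LYP-D3(BJ)/def2-SVP in the gas phase lies 11.0 kcal/mol over the calculated value.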